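`C=C/[CH:5]=[CH:2]\[CH:4]=[CH:7]/[CH2:8]C(=O)N(C)C>>C=C[CH2:5]/[CH:2]=[CH:4]\[CH:7]=[CH:8]\C(=O)N(C)C`

`C=C/[CH:5]=[CH:2]\[CH:4]=[CH:7]/[CH2:8]C1CCC1>>C=C[CH2:5]/[CH:2]=[CH:4]\[CH:7]=[CH:8]\C1CCC1`

Taken from left to right as drawn, each of the two reactions is a [1,5]-sigmatropic hydrogen shift.

One group separates the two structures: the dimethylcarbamoyl member carries a dimethylcarbamoyl group on C8, and the cyclobutyl member carries a cyclobutyl group there. The dimethylcarbamoyl group is joined to C8 through its carbonyl carbon, which also bears the oxygen and the dimethylamino nitrogen. The cyclobutyl group is joined to C8 through one ring carbon. Its ring has four carbon atoms. On the left-hand side of each reaction stands an open-chain triene that ends in C8, a methylene carbon holding H8 and the changed group. On the right-hand side stands an isomer of that triene: a diene running from C2 to C8, with C5 now a methylene carbon holding the former H8 and a vinyl group. For both members, H8-C8 breaks and H8-C5 forms. C8-C7 rises to a double bond, and C4-C2 rises to a double bond. C2-C5 drops to a single bond, and C7-C4 drops to a single bond. On both sides of both reactions the changed group stands directly on C8, an atom whose bonds change, and C7 is the next atom along the chain.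

A reaction energy is, for both members, the difference between the reactant and the product, each at its lowest located minimum, left-hand side subtracted from right-hand side; which member has the lower, that is the more negative, reaction energy is said only for differences above 1.0 kcal/mol; the four numbers rest on the structures optimised in the gas phase; the reaction energies compared are electronic ones, from the single level B3LYP-D3(BJ)/def2-SVP.

The dimethylcarbamoyl member's reaction energy in the gas phase amounts to 3.7 kcal/mol, the cyclobutyl member's to 4.9 kcal/mol; the dimethylcarbamoyl member's reaction energy is the lower of the two, by 1.2 kcal/mol.

In a conductor-like polarizable continuum model of acetonitrile, 3.6 kcal/mol is computed as the reaction energy of the dimethylcarbamoyl member, 5.0 kcal/mol as that of the cyclobutyl member: the dimethylcarbamoyl member is lower in reaction energy by 1.4 kcal/mol.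

Run the cyclobutyl member's reaction forwards and the dimethylcarbamoyl member's backwards, on paper: the energy of that exchange is the cyclobutyl member's reaction energy less the dimethylcarbamoyl member's.

The shifts from the gas phase to the conductor-like model of acetonitrile are -0.1 kcal/mol (the dimethylcarbamoyl member) and +0.1 kcal/mol (the cyclobutyl member): the difference goes from +1.2 kcal/mol to +1.4 kcal/mol, a change of 0.2 kcal/mol.

In this class, where 206 pairs of 137 reactions are counted, one reaction energy shifts by 0.3 kcal/mol and a pair's difference by 0.3 kcal/mol (median sizes); in eight pairs out of ten the difference changes by 0.8 kcal/mol at most; 120 pairs can be ranked in the gas phase, and in the conductor-like model of acetonitrile the ranking is unchanged in 91, reversed in none and lost, as too close, in 29; this pair was itself counted for the class.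

Given a further pair from this class, no correction is applied: the difference in the gas phase is taken over in the conductor-like model of acetonitrile, and eight times out of ten that misses by 0.8 kcal/mol or less; in 91 of the 120 ranked pairs the lower member stays the same; here the difference is no steadier than a single reaction energy, whose median shift is 0.3 kcal/mol against 0.3 kcal/mol; the accuracy of the continuum model is not what these counts test.

Carried over unchanged, this pair's difference would be off by 0.2 kcal/mol, within the 0.8 kcal/mol allowed; and the dimethylcarbamoyl member keeps the lower reaction energy from the gas phase to the conductor-like model of acetonitrile.

How often such an estimate holds was counted on some computed cases of the class; for further cases it may hold less often.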